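`COc1ccc([C:8]#[N+:7][N-:5][C:1](OC)=[O:6])cc1>>COc1ccc(-[c:8]2[o:6][c:1](OC)[n:5][n:7]2)cc1`

`CO[C:1](=[O:6])[N-:5][N+:7]#[C:8]c1ccc(C(F)(F)F)cc1>>CO[c:1]1[o:6][c:8](-c2ccc(C(F)(F)F)cc2)[n:7][n:5]1`

Read from left to right, both reactions drawn here are of one class: each is a ring closure of an N-acyl nitrile imine to a 1,3,4-oxadiazole.

The two structures differ at one place: the aryl group on C8 carries a methoxy group in the 4-methoxyphenyl member and a trifluoromethyl group in the 4-(trifluoromethyl)phenyl member. That substituent stands on the benzene carbon opposite the one bonded to C8. C8 gains a bond in the reaction, so the aryl group sits directly on a reacting atom, and the substituent that varies sits further off, across the benzene ring. The rest of the two reactants is drawn alike. Each is an open chain: C8 is triply bonded to N7, which carries a formal positive charge; N7 is bonded to N5, which carries a formal negative charge; N5 is bonded to the carbonyl carbon C1, which bears a methoxy group of its own and a double bond to O6. In both reactions one new bond forms, C8-O6, as the carbonyl oxygen closes onto the carbon at the other end of the chain. No bond between two atoms breaks. C1-O6 drops to a single bond, N5-C1 rises to a double bond, and C8-N7 drops to a double bond. Each product is a neutral oxadiazole, with a five-membered ring of two carbons, two adjacent nitrogens and one oxygen. In it, C1 keeps its methoxy group and C8 its aryl group.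

For either member a barrier is the height above the reactant at its lowest located minimum; gaps of 1.0 kcal/mol or less are left uncalled; the barriers are given in electronic energy, in the gas phase; both levels use one set of geometries, optimised at B3LYP-D3(BJ)/def2-SVP.

At B3LYP-D3(BJ)/def2-SVP the calculation gives 11.2 kcal/mol for the 4-methoxyphenyl member and 9.2 kcal/mol for the 4-(trifluoromethyl)phenyl member, a gap of 2.0 kcal/mol with the 4-(trifluoromethyl)phenyl member as the lower.

At B3LYP-D3(BJ)/def2-TZVP, the 4-methoxyphenyl member has a barrier of 10.9 kcal/mol and the 4-(trifluoromethyl)phenyl member one of 8.9 kcal/mol; between the two lies a gap of 2.0 kcal/mol, the 4-(trifluoromethyl)phenyl member being the lower.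

From B3LYP-D3(BJ)/def2-SVP to B3LYP-D3(BJ)/def2-TZVP the 4-methoxyphenyl member's barrier moves by -0.3 kcal/mol and the 4-(trifluoromethyl)phenyl member's by -0.3 kcal/mol: taken as the 4-(trifluoromethyl)phenyl member's barrier less the 4-methoxyphenyl member's, the gap is -2.0 kcal/mol before the change and after, the same to the tenth.

With 56 pairs of 53 reactions of this class counted, the same change of level moves a barrier by 0.2 kcal/mol in the median and a pair's gap by 0.3 kcal/mol, sizes without sign; eight of ten gaps move by 0.4 kcal/mol or less; among the 28 pairs with a called gap at B3LYP-D3(BJ)/def2-SVP the order is the same at B3LYP-D3(BJ)/def2-TZVP for 28, the other way round for none and too close to call for none; this pair is among those counted.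

Where a further pair of the class comes in, the estimate of the gap at B3LYP-D3(BJ)/def2-TZVP is the gap at B3LYP-D3(BJ)/def2-SVP, to within 0.4 kcal/mol in eight cases of ten; a barrier's own median move, 0.2 kcal/mol, does not exceed a gap's 0.3 kcal/mol; these numbers leave aside how near either level comes to the truth.

With 0.0 kcal/mol, the move of this pair's gap lies within the allowance of 0.4 kcal/mol; the 4-(trifluoromethyl)phenyl member has the lower barrier at B3LYP-D3(BJ)/def2-SVP and at B3LYP-D3(BJ)/def2-TZVP alike: the order holds.

How often such an estimate holds was counted on some computed cases of the class; for further cases it may hold less often.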